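The forecaster sees the structures, the bonds that change, the level and the medium; it sees no number of the calculation. The step as drawn is `C[C:2](C)(/[CH:4]=[CH:5]/c1ccccc1F)[O:8][C:1]#[N:3]>>C[C:2](C)=[CH:4][C@H:5](c1ccccc1F)[N:3]=[C:1]=[O:8]`. As drawn, from left to right, this step is a [3,3]-sigmatropic rearrangement of an allylic cyanate or thiocyanate to an isocyanate or isothiocyanate. In the reactant, C2 carries two methyl groups and is bound to O8, O8 is bound to C1, and C1 is bound to N3 by a triple bond. C2 is also joined to C4, C4 is double-bonded to C5, and C5 bears the fluorophenyl ring. Across the step O8-C2 breaks and N3-C5 forms. In the drawn product C1-O8 rises to a double bond and C2-C4 rises to a double bond, while C4-C5 drops to a single bond and N3-C1 drops to a double bond.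

The forecaster reasoned that nothing would dissociate and that no charge would need to be fully built, and it concluded that the barrier should be easy to cross. The forecaster thought that the two methyl groups on C2 would assist the loss of O8-C2 by alkyl stabilization of developing positive character. It expected that bond to stretch far at the transition state. Nitrogen was expected to reach C5 through a long, loose contact. The forecaster reasoned that the product would lose the conjugation of the alkene with the aryl ring but would gain a strongly stabilized heterocumulene in place of a cyanate, and it concluded that the step should run clearly downhill through a central transition state.

At the transition state the reacting atoms form a ring of six atoms. The calculation starts with O8-C2 measuring 1.51 Å at the reactant end of the path. The saddle point has O8-C2 measuring 2.15 Å at the transition state, and the forecast of 2.05 Å for O8-C2 came out 0.10 Å too short, which counts as a hit. The other bond finishes with N3-C5 measuring 1.45 Å at the product end of the path. At the saddle point the optimised structure has N3-C5 measuring 2.61 Å at the transition state, and the forecast of 2.15 Å for N3-C5 came out 0.46 Å too short.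

The energies come next. For these, here the level is ωB97M-V/def2-TZVP//B3LYP-D3(BJ)/def2-SVP in the gas phase, energies are told in electronic energy and a barrier is measured from the minimum at the reactant end of the path, save where something else is named. The whole step comes to a -21.3 kcal/mol reaction energy between the minima at the two ends of the path, in electronic energy at ωB97M-V/def2-TZVP//B3LYP-D3(BJ)/def2-SVP in the gas phase. The climb to the saddle point is a barrier that comes to 15.3 kcal/mol above the minimum at the reactant end of the path, in electronic energy at ωB97M-V/def2-TZVP//B3LYP-D3(BJ)/def2-SVP in the gas phase. The blind forecast of 23.0 kcal/mol for the barrier in electronic energy above the minimum at the reactant end of the path at ωB97M-V/def2-TZVP//B3LYP-D3(BJ)/def2-SVP in the gas phase came out 7.7 kcal/mol too high.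

How far have the bonds come at that point? In what follows, charges are IAO charges and bond orders are Wiberg bond orders in the IAO basis, at B3LYP-D3(BJ)/def2-SVP. The saddle point has a single imaginary frequency of 166i cm-1. O8-C2 makes up 65% of the stretching of the two forming and breaking bonds in the imaginary mode, and N3-C5 makes up 35% of the stretching of the two forming and breaking bonds in the imaginary mode. The computed structure shows a bond order of 0.25 for O8-C2 at the transition state and a bond order of 0.12 for N3-C5. At C1 the values are a bond order of 1.51 for C1-O8 and a bond order of 2.41 for N3-C1. Along the carbon chain they are a bond order of 1.35 for C2-C4 and a bond order of 1.52 for C4-C5. The two ends of the cyanate arm carry charge as well: the path goes from -0.31 e on O8 at the reactant end of the path to -0.44 e on O8 at the transition state, and from -0.33 e on N3 at the reactant end of the path to -0.44 e on N3 at the transition state. In terms of progress, O8-C2 has made 69% of its change in bond order, and N3-C5 has made 12% of its change in bond order. On average the two forming and breaking bonds stand at 40% of their change in bond order. The blind forecast that the transition state would be central holds: the saddle point is central.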